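`N#C[C:2]1=[C:8](c2cccc(F)c2)[O:10][C:4](=[O:6])[C:3]1=[O:1]>>N#C[C:2]([C:8](c1cccc(F)c1)=[O:10])=[C:3]=[O:1].[C-:4]#[O+:6]`

`CCC[C:8]1=[C:2](C#N)[C:3](=[O:1])[C:4](=[O:6])[O:10]1>>CCC[C:8]([C:2](C#N)=[C:3]=[O:1])=[O:10].[C-:4]#[O+:6]`

Read from left to right, both reactions drawn here are of one class: each is a loss of carbon monoxide from a furan-2,3-dione to an alpha-oxoketene.

The one change between the two structures sits on C8: the 3-fluorophenyl member carries a benzene ring there, bound through a ring carbon, with fluorine at the meta position, and the propyl member carries a straight chain of three carbons. The rest of the drawing is the same in both, and the atom labels mean the same in both.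

Each reactant is a five-membered ring of four carbons and one oxygen. Going round it: O10, C8, C2, C3, C4, and back to O10. C8 and C2 share the ring's carbon-carbon double bond, and C2 holds the cyano group. C3 is a ketone carbon bearing O1. C4 is the ester carbonyl carbon bearing O6, and it is bound to O10.

Two bonds break, O10-C4 and C4-C3, and no bond forms as drawn. C4 and O6 come away as carbon monoxide, one of the two products, and C4-O6 rises to a triple bond. In the open-chain product, O10-C8 rises to a double bond, C2-C8 drops to a single bond, and C3-C2 rises to a double bond. That makes C3 the central carbon of the ketene unit, bound to C2 and O1, and C8 a ketone carbon.

C8 keeps both its neighbours, O10 and C2. The changed group is bound to C8, and C8 is next to O10, the atom whose bond to C4 breaks.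

Each structure is optimised at B3LYP-D3(BJ)/def2-SVP, and the harmonic frequencies are computed on it at the same level; the numbers compared are barriers at B3LYP-D3(BJ)/def2-SVP in the gas phase; at 1.0 kcal/mol or less a gap counts as too close to call; either member's barrier starts from the reactant at its lowest located minimum; the zero-point-corrected energy is the electronic energy plus the zero-point energy of the harmonic vibrations.

In electronic energy the calculation gives 32.2 kcal/mol for the 3-fluorophenyl member and 28.5 kcal/mol for the propyl member; between the two lies a gap of 3.7 kcal/mol, the propyl member being the lower.

For the 3-fluorophenyl member the barrier in the zero-point-corrected energy is 29.2 kcal/mol, for the propyl member it is 25.8 kcal/mol, a gap of 3.4 kcal/mol with the propyl member as the lower.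

The 3-fluorophenyl member's barrier moves by -3.0 kcal/mol from electronic energy to the zero-point-corrected energy, the propyl member's by -2.7 kcal/mol; the propyl member's barrier less the 3-fluorophenyl member's makes a gap of -3.7 kcal/mol before the change and of -3.4 kcal/mol after, a move of 0.3 kcal/mol.

Over 345 counted pairs, made of 238 reactions of this class, by size, the median move is 2.8 kcal/mol for a barrier and 0.1 kcal/mol for a gap, and eight gaps of ten move by 0.2 kcal/mol or less; where the gap is called in electronic energy, in 196 pairs, the order holds in the zero-point-corrected energy in 191, turns in none and is too close to call in 5; this pair is among those counted.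

Where a further pair of the class comes in, the gap in the zero-point-corrected energy is usually found within 0.2 kcal/mol of the gap in electronic energy; against a gap's 0.1 kcal/mol, a barrier's own median move is 2.8 kcal/mol: twice as much or more; how true the harmonic treatment is lies outside these numbers.

This pair's own move of the gap, 0.3 kcal/mol, lies beyond the 0.2 kcal/mol that covers eight cases of ten; the order of the two holds, with the propyl member the lower in electronic energy as in the zero-point-corrected energy.

How often such an estimate holds was counted on some computed cases of the class; for further cases it may hold less often.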